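The ring in which the bonds change has five atoms at the saddle point of this step, which is drawn as `C=CC[N+:8](=[CH2:9])[O-:6].CO[C:1](C)=[CH2:3]>>C=CC[N:8]1[CH2:9][CH2:3][C@@:1](C)(OC)[O:6]1`. Those five atoms are C9, N8 and O6 of the nitrone and C3 and C1 of the enol ether, and the transition state that joins them is the exo one. Endo and exo go by the alkene's methyl group here, and not by its ether group. The nitrone `C=CC[N+:8](=[CH2:9])[O-:6]` carries the allyl group on N8, a formal positive charge on N8 and a formal negative charge on O6, and C9 is a methylene end held to N8 by a double bond. The enol ether `[CH2:3]=[C:1](C)OC` has a methyl group and a methoxy group on C1, whose double bond runs to the methylene end C3. So the nitrone offers a chain of three atoms, C9, N8 and O6, and the enol ether offers the two carbons of one double bond. Which end meets which? The product as drawn, `C=CC[N:8]1[CH2:9][CH2:3][C@@:1](C)(OC)[O:6]1`, gives the answer: C9-C3 forms and O6-C1 forms. In the same step C9-N8 drops to a single bond and C3-C1 drops to a single bond. N8-O6 is drawn as a single bond on both sides of the arrow. The formal charges on N8 and O6 are gone from the drawn product, which is neutral at every atom. Read round from N8, the product ring runs through C9, C3, C1 and O6 and back to N8, a five-membered isoxazolidine. C1 now holds four different groups: the methyl group, the methoxy group, O6 and C3. Two of these reach C1 through oxygen, O6 in the ring and the methoxy oxygen outside it. The allyl group on N8 keeps its double bond, drawn the same in reactant and product. No hydrogen passes from one partner to the other.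

Each number in a solvent rests on single points at the gas-phase geometries, in electronic energy at B3LYP-D3(BJ)/def2-SVP, and is set against the gas phase; the barrier is counted from the complex of the two partners; up to 0.5 kcal/mol counts as about the same. For the exo transition state the calculation gives a barrier of 13.2 kcal/mol in the gas phase. In the conductor-like model acetonitrile raises the barrier by 1.0 kcal/mol and toluene raises it by 0.6 kcal/mol. In SMD acetonitrile raises the barrier by 0.6 kcal/mol and toluene raises it by 0.1 kcal/mol: the second counts as about the same as in the gas phase. For each solvent the two continuum models, the conductor-like one and SMD, give barriers within 0.5 kcal/mol of each other. The charges are IAO charges. The labelled atoms are C9, N8 and O6 of the nitrone and C3 and C1 of the enol ether; at them C9-C3 and O6-C1 form, and C9-N8 and C3-C1 drop to single bonds. Signs aside, the labelled atoms bear 0.22 e less charge at the transition state than at the reactant end of the path. Of every 100 steps computed alike whose labelled atoms bear over 0.10 e less charge, signs aside, at the transition state, acetonitrile in the conductor-like model lowers the barrier in 31, leaves it about the same in 36 and raises it in 33: this step is one of the 33 with the higher barrier; in SMD acetonitrile raises this step's barrier.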